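Start with what is on the page. The partner common to both reactions is the five-membered cyclic nitrone `C1C[N+:6]([O-:9])=[CH:2]C1`. C2 carries one hydrogen and is double-bonded to N6, N6 carries O9, and the rest of the ring is plain methylene groups. Two trans alkenes meet it: `C/[CH:5]=[CH:7]/C=O` and `C/[CH:5]=[CH:7]/[N+](=O)[O-]`. In each, C5 bears a methyl group and C7 bears the group that varies, formyl in one and nitro in the other.

The formyl case is drawn as `C1C[N+:6]([O-:9])=[CH:2]C1.C/[CH:5]=[CH:7]/C=O>>C[C@H:5]1[C@H:2]2CCC[N:6]2[O:9][C@@H:7]1C=O`, and the nitro case is drawn the same way. C2-C5 forms and O9-C7 forms. C2-N6 drops to a single bond, and C5-C7 drops to a single bond. The new ring holds C2, C5, C7, O9 and N6, so it has five atoms, and it is fused to the old pyrrolidine ring.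

The one change is the group on C7. That carbon is itself a reacting atom: O9-C7 forms there, and C5 is its neighbour. The methyl group and the whole nitrone stay as they are.

The forecaster reasoned that the empty orbital of the alkene would decide the barrier. It expected the nitro group to pull on electron density more strongly than the formyl group. That pull should sink the empty orbital further and polarize the double bond more, with C5 left poorer in electrons. The methyl group on C5 should count alike in both members. The nitro member should then have the lower barrier, and the gap should be electronic in origin.

Unless something else is named, barriers are counted from the separated molecules and given in electronic energy, in the gas phase, at ωB97M-V/def2-TZVP//B3LYP-D3(BJ)/def2-SVP. The blind forecast that the nitro member would have the lower barrier holds: the barrier in electronic energy above the separated molecules at ωB97M-V/def2-TZVP//B3LYP-D3(BJ)/def2-SVP in the gas phase for the nitro member, 10.3 kcal/mol, is lower than that for the formyl member, 12.3 kcal/mol. On the size of the gap, the blind forecast of 3.0 kcal/mol for the gap by which the nitro member would lie below the other, both barriers taken in electronic energy above the separated molecules at ωB97M-V/def2-TZVP//B3LYP-D3(BJ)/def2-SVP in the gas phase, came out 1.0 kcal/mol too large, which counts as a hit. Going from formyl to nitro on C7, the barrier in electronic energy above the separated molecules at ωB97M-V/def2-TZVP//B3LYP-D3(BJ)/def2-SVP in the gas phase of the nitro member lies 2.0 kcal/mol below that of the formyl member.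

Now to the transition states. For each member the reacting atoms form a ring of five atoms and the shape is exo, and the formyl group is s-cis. By bond order is meant the Wiberg bond order in the IAO basis, by charge the IAO charge, at B3LYP-D3(BJ)/def2-SVP. The transition state is central in both members.

The group stands on C7. The next bond to ask about is O9-C7, and its partner is C2-C5. At the transition state of the formyl member, O9-C7 is less advanced than C2-C5, and at the transition state of the nitro member, C2-C5 is further along than O9-C7. The two members are about the same in the share of its change in bond order that C2-C5 has made, the share of its change in bond order that O9-C7 has made, the charge on C2 and the charge on O9, all at the transition state.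

Next come the charges on the two alkene carbons, C7 with the group and its neighbour C5. The charge on C7 at the transition state of the formyl member, -0.18 e, is more negative than that at the transition state of the nitro member, -0.08 e, and the charge on C5 at the transition state of the nitro member, -0.14 e, is more negative than that at the transition state of the formyl member, -0.11 e.

The step ends at the fused products `C[C@H]1[C@H]2CCCN2O[C@@H]1C=O` and `C[C@H]1[C@H]2CCCN2O[C@@H]1[N+](=O)[O-]`, and the reaction energy in electronic energy between the separate, relaxed molecules of the two sides at ωB97M-V/def2-TZVP//B3LYP-D3(BJ)/def2-SVP in the gas phase for the nitro member, -33.8 kcal/mol, is lower than that for the formyl member, -28.3 kcal/mol.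

The same pair has a second set of barriers, and the barrier in electronic energy above the separated molecules at B3LYP-D3(BJ)/def2-SVP in the gas phase for the nitro member, 4.3 kcal/mol, is lower than that for the formyl member, 5.5 kcal/mol.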